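The bonds at stake in `C[CH:6](C)[S:4][S@@:2](C)=[O:3]>>C[C:6](C)=[S:4].C[S:2][OH:3]` are three: H6-O3 forms, H6-C6 breaks and S4-S2 breaks. C6 carries two methyl groups and H6, and S4 joins C6 to S2, which carries a methyl group and O3. As H6 passes from C6 to O3, the drawn structures show two further changes: C6-S4 rises to a double bond and S2-O3 drops to a single bond. The step drawn here, read from left to right, is a syn elimination of a thiosulfinate over five centres, giving a thiocarbonyl compound and a sulfenic acid. At the saddle point the reacting atoms C6, H6, O3, S2 and S4 form a ring of five atoms. The saddle point and the minima on both sides were optimised at B3LYP-D3(BJ)/def2-SVP, and each further level is a single point on those geometries. How high is the barrier at the level of the optimisation, and what does each single point give for the same saddle point?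

Throughout, the level is B3LYP-D3(BJ)/def2-SVP in the gas phase and the energies are given in electronic energy, unless something else is named; a barrier is counted from the reactant at its lowest located minimum. The optimisation level itself gives a barrier in electronic energy above the reactant at its lowest located minimum at B3LYP-D3(BJ)/def2-SVP in the gas phase that comes to 16.3 kcal/mol. A single point with the dispersion term switched off gives a barrier in electronic energy above the reactant at its lowest located minimum at B3LYP/def2-SVP//B3LYP-D3(BJ)/def2-SVP in the gas phase that comes to 15.9 kcal/mol. With that term on again, one other basis set gives a barrier in electronic energy above the reactant at its lowest located minimum at B3LYP-D3(BJ)/6-31G(d)//B3LYP-D3(BJ)/def2-SVP in the gas phase that comes to 20.1 kcal/mol. A second basis set gives a barrier in electronic energy above the reactant at its lowest located minimum at B3LYP-D3(BJ)/def2-TZVP//B3LYP-D3(BJ)/def2-SVP in the gas phase that comes to 25.4 kcal/mol. Another functional, on the first of these two basis sets, gives a barrier in electronic energy above the reactant at its lowest located minimum at M06-2X/6-31G(d)//B3LYP-D3(BJ)/def2-SVP in the gas phase that comes to 21.2 kcal/mol.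

Now the reaction energies, level by level. The optimisation level gives a reaction energy of 11.3 kcal/mol in electronic energy between the separate, relaxed molecules of the two sides at B3LYP-D3(BJ)/def2-SVP in the gas phase, and the single point with the dispersion term switched off gives a reaction energy of 4.5 kcal/mol in electronic energy between the separate, relaxed molecules of the two sides at B3LYP/def2-SVP//B3LYP-D3(BJ)/def2-SVP in the gas phase. The two other basis sets give a reaction energy of 12.7 kcal/mol in electronic energy between the separate, relaxed molecules of the two sides at B3LYP-D3(BJ)/6-31G(d)//B3LYP-D3(BJ)/def2-SVP in the gas phase and a reaction energy of 19.2 kcal/mol in electronic energy between the separate, relaxed molecules of the two sides at B3LYP-D3(BJ)/def2-TZVP//B3LYP-D3(BJ)/def2-SVP in the gas phase. The remaining single point gives a reaction energy of 8.3 kcal/mol in electronic energy between the separate, relaxed molecules of the two sides at M06-2X/6-31G(d)//B3LYP-D3(BJ)/def2-SVP in the gas phase.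

How far does each barrier lie from that of the optimisation level? For the dispersion term, at B3LYP-D3(BJ)/def2-SVP, in electronic energy, the D3(BJ) dispersion term moves the barrier, counted from the reactant at its lowest located minimum, by 0.4 kcal/mol, which counts as about the same. For the first basis set, in electronic energy in the gas phase, the change from B3LYP-D3(BJ)/def2-SVP to B3LYP-D3(BJ)/6-31G(d)//B3LYP-D3(BJ)/def2-SVP raises the barrier, counted from the reactant at its lowest located minimum, by 3.8 kcal/mol. For the second, in electronic energy in the gas phase, the change from B3LYP-D3(BJ)/def2-SVP to B3LYP-D3(BJ)/def2-TZVP//B3LYP-D3(BJ)/def2-SVP raises the barrier, counted from the reactant at its lowest located minimum, by 9.1 kcal/mol. The remaining single point completes the series: in electronic energy in the gas phase, the change from B3LYP-D3(BJ)/def2-SVP to M06-2X/6-31G(d)//B3LYP-D3(BJ)/def2-SVP raises the barrier, counted from the reactant at its lowest located minimum, by 4.9 kcal/mol.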